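`Cc1ccc([C:4]2=[CH:9][CH:1]=[CH:2][C@H:5]2[SiH3:3])cc1`

Student: What has to happen for the silyl group on this ring to get from C5 to C4, and how does the calculation follow that move?

Tutor: The bond to be made is Si3-C4 and the bond to be broken is Si3-C5, in the step `Cc1ccc([C:4]2=[CH:9][CH:1]=[CH:2][C@H:5]2[SiH3:3])cc1>>Cc1ccc([C@:4]2([SiH3:3])[CH:9]=[CH:1][CH:2]=[CH:5]2)cc1`. Read the left side atom by atom. The ring holds five carbon atoms and two double bonds. C5 is the one saturated ring atom: it carries Si3 and a hydrogen. Its neighbours in the ring are C4, which carries the tolyl group, and C2. C4 is double-bonded to C9, and C1 is double-bonded to C2. Now the right side. C4 carries the tolyl group and Si3, and C5 keeps its hydrogen. So the double bonds have moved as well. C9-C1 rises to a double bond and C5-C2 rises to a double bond. C4-C9 drops to a single bond and C1-C2 drops to a single bond. Si3 thus ends on the neighbouring ring carbon, and C4 becomes the saturated ring atom.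

The step drawn here, read from left to right, is a [1,5]-sigmatropic shift of a silyl group around a cyclopentadiene ring.

What is open is how high the path climbs, where its transition state lies and how the changes at Si3 are timed. We need two conventions to follow the path. For what comes, unless something else is named, an energy here is an electronic energy at B3LYP-D3(BJ)/def2-SVP in the gas phase, and a barrier is counted from the minimum at the reactant end of the path. Charges are IAO charges and bond orders are Wiberg bond orders in the IAO basis.

Now walk the path from the reactant end, with your eye on Si3, C4 and C5. 2% into the stretch of the path in which the bonds change, the electronic energy at B3LYP-D3(BJ)/def2-SVP in the gas phase stands at 3.4 kcal/mol above the minimum at the reactant end of the path; Si3-C4 is 2.59 Å long (bond order 0.06), Si3-C5 is 1.94 Å long (0.78). Where on the path does the transition state lie? The transition state lies at 56% of the stretch of the path in which the bonds change. Judged by how far the bond changes have come, the transition state is central. How high is that saddle point? The calculation gives a barrier of 17.0 kcal/mol in electronic energy above the minimum at the reactant end of the path at B3LYP-D3(BJ)/def2-SVP in the gas phase. Beside it stands a barrier of 14.4 kcal/mol in electronic energy above the minimum at the reactant end of the path at ωB97M-V/def2-TZVP//B3LYP-D3(BJ)/def2-SVP in the gas phase. How many stages does the path have? The path has a single stage. Do Si3-C4 and Si3-C5 change together or one after the other? Si3-C4 is half changed at 55% of the stretch of the path in which the bonds change, and Si3-C5 is half changed at 54% of that stretch.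

Go on along the path to the next look at Si3, C4 and C5: 76% into the stretch of the path in which the bonds change, the electronic energy at B3LYP-D3(BJ)/def2-SVP in the gas phase stands at 13.3 kcal/mol above the minimum at the reactant end of the path; Si3-C4 is 2.02 Å long (bond order 0.64), Si3-C5 is 2.37 Å long (0.17). The point at 76% of that stretch is not the path's end: its energy stands 5.7 kcal/mol above the minimum at the product end of the path. The calculation finds a reaction energy in electronic energy between the minima at the two ends of the path at B3LYP-D3(BJ)/def2-SVP in the gas phase that comes to 7.6 kcal/mol.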